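Begin at the reactant end of the path, before any bond has started to change. Two molecules lie there side by side, and the reaction as drawn is `CC(C)C[C:9]([C:6](C)=[O:2])=[C:7]=[O:5].[CH2:10]=[O:8]>>CC(C)C[C:9]1=[C:6](C)[O:2][CH2:10][O:8][C:7]1=[O:5]`. As drawn, from left to right, this step is a [4+2] cycloaddition of an alpha-oxoketene with a carbonyl compound to a 1,3-dioxin-4-one.

What are you looking at on the left? One molecule is `CC(C)C[C:9]([C:6](C)=[O:2])=[C:7]=[O:5]`. Read it outward from C9, which carries three groups. There is an isobutyl group, attached through its methylene carbon. There is an acetyl group, whose carbonyl carbon is C6, with a methyl group on C6 and O2 as its oxygen. And there is the ketene unit, with C9 doubly bonded to C7 and C7 doubly bonded to O5. So C7 has two double bonds and carries no hydrogen, and C6 and C7 are both neighbours of C9. The other molecule is `[CH2:10]=[O:8]`, which is formaldehyde: C10 is doubly bonded to O8 and bears two hydrogens and no other group.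

Which bonds have to change? Look at the right-hand side, `CC(C)C[C:9]1=[C:6](C)[O:2][CH2:10][O:8][C:7]1=[O:5]`. Two new bonds form: O2-C10 joins the acetyl oxygen to the formaldehyde carbon, and C7-O8 joins the ketene carbon to the formaldehyde oxygen. Nothing breaks as drawn; the rest is a shift of bond orders. O2-C6 drops to a single bond, C9-C7 drops to a single bond, and C10-O8 drops to a single bond, while C6-C9 rises to a double bond.

Now walk around the product: C9, C6, O2, C10, O8, C7, and back to C9. That makes six atoms, so the product holds a six-membered ring. What does that ring carry? C9 still bears its isobutyl group, and C6 still bears its methyl group. C10 still has its two hydrogens and now stands between the ring oxygens O2 and O8. C7 is bonded to C9, O8 and O5.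

So two new bonds have to grow between the two molecules. How far have they come at the saddle point, and how much energy does the step involve?

At B3LYP-D3(BJ)/def2-SVP in the gas phase: electronic energies, counted from the complex of the two partners; a bond's progress is the share made of its change in Wiberg bond order between the path's two ends. This step's barrier is 8.1 kcal/mol and its reaction energy -30.4 kcal/mol. At the saddle point O2-C10 measures 2.07 Å (bond order 0.24) and C7-O8 measures 2.09 Å (bond order 0.21). There the two forming bonds have come 22% of their way on the mean; in its class, 136 steps computed alike, the median is 24% and eight of ten lie between 19% and 32%: this step lies inside that span. Of these steps the half with a reaction energy of -22.6 kcal/mol or under has its saddle points at a median of 22%, the other half at 27%: in this class the bonds have come less far at the saddle points of the more downhill steps; this step is of the more downhill half. Three classes, computed alike and ordered by their median reaction energies, each with that median and, behind it, the median of how far the bonds have come at its saddle points: an uncatalysed four-centre hydrosilylation of a carbonyl group, 44 steps: -36.5 kcal/mol, 42%; this step's class, 136 steps: -22.6 kcal/mol, 24%; a 1,3-dipolar cycloaddition of a diazo compound to a nitrile, 53 steps: -10.0 kcal/mol, 33%. Eight of ten or more of the steps of this step's class keep within 8 points of its median; allow for as much on a next step of the class; less far the more downhill that next step is.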